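In the drawing `CCOC(=O)[C@@H]1[C@@H](C)[C@@H:6]2[CH:2]=[N:3][C@H:4]1[N:7]=[N:9]2>>CCOC(=O)[C@@H]1[C@@H](C)[CH:6]=[CH:2][N:3]=[CH:4]1.[N:9]#[N:7]`, an ethyl ester group sits on the ring carbon bonded to C4, and a methyl group sits on the ring carbon bonded to C6. These two substituted carbons are bonded to each other. C4 and C6 each carry one hydrogen and no other substituent, C2 carries one hydrogen, and N3, N7 and N9 carry none. The reactant is a single molecule in which C6 and C4 are joined by three links of two atoms each: the two substituted carbons; C2 and N3, joined by a double bond; and N9 and N7, also joined by a double bond. C6 is bonded to N9, and C4 is bonded to N7. In the reaction, C6-N9 breaks and N7-C4 breaks, which frees the two nitrogens as dinitrogen, and N9-N7 rises to a triple bond. In the remaining ring, C6-C2 rises to a double bond, C4-N3 rises to a double bond, and N3-C2 drops to a single bond. The organic product has a six-membered ring with one nitrogen atom and two ring double bonds.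

A card (the numbers of one class's reactions, counted together) of this reaction's class rests on 30 reactions that we have computed ourselves; each is, as drawn, a retro-Diels-Alder loss of dinitrogen from the bridged adduct of an azine and an alkene or allene; all of them start from the adduct of 3-methyl-1,2,4,5-tetrazine, pyridazine or a 1,2,4-triazine, and a monosubstituted alkene, an (E)-1,2-disubstituted alkene, a 1,1-disubstituted alkene or a cyclopropene; they have 13 to 15 non-hydrogen atoms in all. Energies are electronic energies at ωB97M-V/def2-TZVP//B3LYP-D3(BJ)/def2-SVP in the gas phase; a barrier counts from the minimum at the reactant end of the path. With 10.2 kcal/mol as their median, eight of ten of the card's barriers fall between 9.3 kcal/mol and 12.6 kcal/mol. On its own members, one left out at a time, the card's estimate errs by 1.1 kcal/mol on the mean and stays within two kcal/mol for 83% of them. For this reaction, left out of the count, the card says 10.2 kcal/mol. This reaction's own calculation finds a barrier of 11.9 kcal/mol. Of the card's barriers eight in ten fill a range, and this one lies inside it. The estimate missed by 1.7 kcal/mol, too low; that is larger than the card's mean error of 1.1 kcal/mol. The two breaking bonds go by length on the card: the shorter of each reaction with the shorter ones, the longer with the longer; at the saddle point, in eight of ten of the card's reactions the shorter breaking bond (N7-C4 here) measures between 1.77 Å and 1.81 Å; the card's estimate is 1.80 Å, the calculated length 1.80 Å; in eight of ten of the card's reactions the longer breaking bond (C6-N9 here) measures between 1.83 Å and 1.88 Å; the card's estimate is 1.84 Å, the calculated length 1.87 Å.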